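`C[C:1](C)=[O+:8][O-:4].Clc1ccc(CC[SH:9])cc1`

Two methyl groups sit on C1 of the carbonyl oxide `C[C:1](C)=[O+:8][O-:4]`. C1 is drawn with a double bond to O8, O8 carries a formal positive charge, and O4, joined to O8 by a single bond, carries a formal negative charge. The thiol `[SH:9]CCc1ccc(Cl)cc1` has H9 on S9; the other neighbour of S9 is a methylene group, a second methylene group links the chain to a benzene ring, and that ring bears a chlorine atom. The step as drawn is `C[C:1](C)=[O+:8][O-:4].Clc1ccc(CC[SH:9])cc1>>C[C:1](C)([O:8][OH:4])[S:9]CCc1ccc(Cl)cc1`. As drawn, from left to right, this step is an addition of the S-H bond of a single thiol molecule across a carbonyl oxide, computed in the gas phase. Two bonds form, C1-S9 and O4-H9, and one breaks, S9-H9, so H9 moves from S9 to O4. C1-O8 drops to a single bond. The three atoms C1, O8 and O4 make up the reacting chain of the carbonyl oxide, and its two ends take up the two atoms of the thiol: C1 takes up S9, and O4 takes up H9. The oxygen-oxygen bond stands on both sides of the drawing, and the methyl groups, the chain and the ring keep all their bonds. In the drawn product C1 carries the two methyl groups, S9 and O8, O4 carries the former H9, and the formal charges are gone.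

In what follows, energies are given in electronic energy at B3LYP-D3(BJ)/def2-SVP in the gas phase and a barrier is counted from the complex of the two partners, unless something else is named. Bond orders are Wiberg bond orders in the IAO basis and charges are IAO charges. The path runs in one stage. Along the path, the atoms to look at are S9, H9, O4 and C1. In the calculation, the point at 2% of the stretch of the path in which the bonds change has an electronic energy at B3LYP-D3(BJ)/def2-SVP in the gas phase of 3.2 kcal/mol above the complex of the two partners, with 2.93 Å for C1-S9 (bond order 0.09), 1.84 Å for O4-H9 (0.09), 1.38 Å for S9-H9 (0.88). Where does the transition state lie on the stretch? The transition state comes at 29% of the stretch of the path in which the bonds change. How high is it? The calculation finds a 4.9 kcal/mol barrier at B3LYP-D3(BJ)/def2-SVP in the gas phase, in electronic energy, above the complex of the two partners. Beside it stands a 6.4 kcal/mol barrier at ωB97M-V/def2-TZVP//B3LYP-D3(BJ)/def2-SVP in the gas phase, in electronic energy, above the complex of the two partners. How far have the three forming and breaking bonds come at the transition state? Early or late is judged here by the bond orders: on average the three forming and breaking bonds have come 25% of their way at the transition state (early under 40%, late over 60%), which makes it early; the place on the way, in per cent of the stretch, is a second measure. And how do O4-H9 and S9-H9 stand against each other there? At the transition state, O4-H9 and S9-H9 are about equally far along. Do the bonds change together or one after the other? Along the path O4-H9 and S9-H9 change together. Bond by bond, O4-H9 reaches half of its change at 35% of the stretch of the path in which the bonds change, S9-H9 reaches half of its change at 36% of that stretch, and C1-S9 reaches half of its change at 40% of that stretch.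

The bonds to look at once more are C1-S9, O4-H9 and S9-H9. On the computed path, the point at 49% of the stretch of the path in which the bonds change has an electronic energy at B3LYP-D3(BJ)/def2-SVP in the gas phase of 4.4 kcal/mol below the complex of the two partners, with 2.51 Å for C1-S9 (bond order 0.59), 1.02 Å for O4-H9 (0.68), 1.94 Å for S9-H9 (0.22). At 49% of that stretch the path is not yet at its end: the energy there lies 23.3 kcal/mol above the minimum at the product end of the path. The computed step comes to a -27.7 kcal/mol reaction energy at B3LYP-D3(BJ)/def2-SVP in the gas phase, in electronic energy, between the minima at the two ends of the path.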